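Let us begin with what the forecaster could see: the structures, the bonds that change, the level, the medium and the question asked. It could see no energy, no length and no bond order from the calculation. The reaction as drawn is `OC(=O)[C@H]1N(S(=O)(c2c(Cl)cc(Cl)cc2N1)=O)C[C@]([NH2+:3]CCC)(OCC(F)(F)F)[O-:4].[nH:1]1cccc[c:5]1=[O:6]>>O=C([C@@H]1Nc2c(S(=O)(N1C[C@](OCC(F)(F)F)([OH:4])[NH:3]CCC)=O)c(cc(Cl)c2)Cl)O.c1cc[c:5]([OH:6])[n:1]c1`. The change drawn is a proton relay by way of 2-pyridone which converts a zwitterionic tetrahedral adduct into the neutral one.

We read the left side first. The substrate bears a formal positive charge on N3 and a formal negative charge on O4, and both atoms are bonded to one carbon, which also holds the trifluoroethoxy group. The pyridone has H1 on N1, and O6 is the carbonyl oxygen on C5. Two bonds form, O4-H1 and H3-O6, and two break, N3-H3 and N1-H1. In the products the former H1 is on O4 and the former H3 is on O6.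

Now the forecaster's reasoning, as we retell it. The forecaster reasoned that the charge separation in the reactant would be very costly. It argued that neutralising the charges should outweigh the price of the pyridone's change of tautomer. It thought the contacts from N1 to O4 and from N3 to O6 would be strong in the reactant, so that little reorganisation should be needed. It expected the barrier to be chiefly the electronic cost of compressing those contacts. It judged that zero-point loss of the stretching modes should reduce the barrier further in free energy. For the geometry, the forecaster pictured H1 moving towards O4 first. That should leave O6 more basic and make it pull on H3. It expected N3-H3 to be moderately stretched at the transition state. It expected H3 to sit closer to N3 than to O6.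

Now we turn to the calculation. Before we write any height on the board, we fix the convention: counting starts at the path's first minimum, with gas-phase free energy (low modes after Grimme, 298 K, 1 atm), unless noted; at the start of the path the molecules form one complex. A neural network potential named OrbMol v2 provided the structures and energies.

How high is the climb? The step carries a 2.1 kcal/mol barrier. The blind forecast of 3.0 kcal/mol for the barrier was 0.9 kcal/mol too high. The barrier rests on a single initial conformer.

Next come the two protons at the saddle point. We take H1 here, then H3. On the nitrogen side of H1 we write N1-H1 at 1.05 Å at the start of the path beside N1-H1 measuring 1.37 Å in the transition structure. On the oxygen side of H1 the board gets O4-H1 at 1.13 Å at the saddle and O4-H1 at 1.00 Å at the product end of the path.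

Lengths are one description of these bonds, and bond orders are another. Wiberg bond orders were taken from GFN2-xTB. Around H1 we note a bond order of 0.33 for N1-H1 in the transition structure and a bond order of 0.53 for O4-H1. In the pyridone ring we add a bond order of 1.36 for O6-C5. Around H3 we note a bond order of 0.61 for N3-H3 and a bond order of 0.27 for H3-O6.

Now the lengths around H3. On its nitrogen side we write N3-H3 at 1.05 Å at the start of the path beside N3-H3 at 1.15 Å in the transition structure. The forecast of 1.17 Å for N3-H3 was 0.02 Å too long. On its oxygen side we write H3-O6 at 1.00 Å at the product end of the path beside H3-O6 of length 1.39 Å in the transition structure. The guess of 1.40 Å for H3-O6 was 0.01 Å too long. The potential approximates ωB97M-V in def2-TZVPD. To agree with DFT on similar steps, the energy of the saddle point was lowered by three tenths of a kcal/mol.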